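What do I quote as the barrier of this step, when several numbers go by that name?

Let us start with the bonds, in the reaction as drawn: `C[C:7](=O)[O:1][N-:8][C:3](=[O:2])[C:5]1(c2ccc(C#N)cc2)CC1>>C[C:7](=O)[O-:1].N#Cc1ccc([C:5]2([N:8]=[C:3]=[O:2])CC2)cc1`. C5-N8 forms, C5-C3 breaks and N8-O1 breaks. So C5, the carbon that carries the benzene ring, moves from C3 to N8. C3-N8 rises to a double bond, as the isocyanate on the right shows. The formal negative charge stands on N8 on the left and on O1 on the right. The cyano group and the three-membered ring stand on both sides as drawn.

The step drawn here, read from left to right, is a Lossen rearrangement of an O-acyl hydroxamate anion to an isocyanate and a carboxylate ion.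

Three things are open. How high is the saddle point that connects the two sides? Does that height change when the kind of energy changes, and in which direction? Where does the path end relative to the reactant?

A barrier means something only once its terms are fixed, and those terms come before any number. For this step, unless the sentence names something else, read every energy as electronic energy at ωB97M-V/def2-TZVP on geometries from B3LYP-D3(BJ)/ma-def2-SVP (with p functions on hydrogen) in a conductor-like polarizable continuum model of water and every barrier as measured from the reactant at its lowest located minimum; the geometries were optimised in that medium too.

On that footing the step has a 30.8 kcal/mol barrier at ωB97M-V/def2-TZVP//B3LYP-D3(BJ)/ma-def2-SVP (with p functions on hydrogen) in a conductor-like polarizable continuum model of water, in electronic energy, above the reactant at its lowest located minimum. Keep this bare electronic figure in mind as the starting point, because each kind of energy from here on is a new reading of one and the same saddle point.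

The next kind brings in the vibrational zero point, and the calculation now places before the step a 27.8 kcal/mol barrier at ωB97M-V/def2-TZVP//B3LYP-D3(BJ)/ma-def2-SVP (with p functions on hydrogen) in a conductor-like polarizable continuum model of water, in electronic energy with zero-point energy, above the reactant at its lowest located minimum. Enthalpy comes next, with a 28.5 kcal/mol barrier at ωB97M-V/def2-TZVP//B3LYP-D3(BJ)/ma-def2-SVP (with p functions on hydrogen) in a conductor-like polarizable continuum model of water, in enthalpy, above the reactant at its lowest located minimum.

Now for the quantity you will meet most often in discussions of rates. It is the difference between the saddle point and the reactant, at fixed temperature and pressure, that enters the exponent of a rate constant. The harmonic treatment of the vibrations yields a 26.0 kcal/mol barrier at ωB97M-V/def2-TZVP//B3LYP-D3(BJ)/ma-def2-SVP (with p functions on hydrogen) in a conductor-like polarizable continuum model of water, in free energy (harmonic, 1 atm), above the reactant at its lowest located minimum. Treating the low modes after Grimme yields a 26.7 kcal/mol barrier at ωB97M-V/def2-TZVP//B3LYP-D3(BJ)/ma-def2-SVP (with p functions on hydrogen) in a conductor-like polarizable continuum model of water, in free energy (low modes after Grimme, 1 atm), above the reactant at its lowest located minimum. Seen as a shift from the bare figure, going from electronic energy to free energy (low modes after Grimme, 1 atm) at B3LYP-D3(BJ)/ma-def2-SVP (with p functions on hydrogen) in a conductor-like polarizable continuum model of water lowers the barrier, counted from the reactant at its lowest located minimum, by 4.1 kcal/mol.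

One choice remains, the standard state. The harmonic route now has a 26.0 kcal/mol barrier at ωB97M-V/def2-TZVP//B3LYP-D3(BJ)/ma-def2-SVP (with p functions on hydrogen) in a conductor-like polarizable continuum model of water, in free energy (harmonic, 1 M), above the reactant at its lowest located minimum. The route through Grimme's low modes has a 26.7 kcal/mol barrier at ωB97M-V/def2-TZVP//B3LYP-D3(BJ)/ma-def2-SVP (with p functions on hydrogen) in a conductor-like polarizable continuum model of water, in free energy (low modes after Grimme, 1 M), above the reactant at its lowest located minimum.

That leaves the far end of the path, with the isocyanate and the carboxylate ion formed.

The step ends with a -29.6 kcal/mol reaction energy at ωB97M-V/def2-TZVP//B3LYP-D3(BJ)/ma-def2-SVP (with p functions on hydrogen) in a conductor-like polarizable continuum model of water, in electronic energy, between the minima at the two ends of the path.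

A second calculation gives a -34.7 kcal/mol reaction energy at B3LYP-D3(BJ)/ma-def2-SVP (with p functions on hydrogen) in a conductor-like polarizable continuum model of water, in electronic energy, between the minima at the two ends of the path.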